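Read off the drawing, `[H]/N=[C:9](\N)[N:2]=[C:3](N)[NH2:1]>>N[C:3]#[N:2].N=[C:9](N)[NH2:1]` is one chain of two amidine-type carbons joined through a bridging imine nitrogen, and it splits into cyanamide and guanidine. An amino group changes carbons: C9-N1 forms, while C9-N2 breaks and C3-N1 breaks. The reacting atoms close a ring of four atoms at the transition state. For the far side, at the product end of the path the product molecules lie side by side in one complex.

Bond by bond, the Wiberg order (IAO basis, at B3LYP-D3(BJ)/def2-SVP) at the reactant end of the path, then at the transition state, then at the product end: C9-N1 0.01, 0.69, 1.05; C9-N2 1.16, 0.47, 0.00; C3-N1 1.27, 0.85, 0.00; C3-N2 1.46, 1.93, 2.72.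

N1 is the nitrogen of the migrating amino group, and both of its changing bonds appear here: of the bonds that form or break, C9-N1, which forms, has come furthest at the transition state, 65% of its change in bond order, and C3-N1, which breaks, least, 33%. C9-N2 makes up 68% of the stretching of the three forming and breaking bonds in the transition state's imaginary mode (338i cm-1): the largest share.

Atom by atom, the IAO charge, at B3LYP-D3(BJ)/def2-SVP, in e at the reactant end of the path, the transition state, the product end: C9 0.36, 0.40, 0.35; N2 -0.47, -0.48, -0.34; C3 0.39, 0.28, 0.22; N1 -0.50, -0.31, -0.52.

The amino nitrogen N1 starts on C3 and ends on C9, the carbon that becomes the centre of guanidine; N1 is more positive at the transition state than at either end of the path: by 0.19 e than at the reactant end, by 0.21 e than at the product end. C3 is the carbon that keeps its other amino group and ends up as the nitrile carbon of cyanamide, next to N2; among the labelled atoms C3 has become more negative by 0.11 e on the way to the transition state, more than any other.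

Added up over the changing bonds that end at one atom, the Wiberg orders at the reactant end of the path, at the transition state and at the product end come to: N1 (C9-N1 and C3-N1): 1.28, 1.54, 1.05, highest at the transition state; C3 (C3-N1 and C3-N2): 2.73, 2.78, 2.72, the same within 0.10 at all three.

Where a labelled nitrogen or oxygen atom with two or more changing bonds is more positive at the transition state than at either end of the path, the sum of these bonds' orders is highest at the transition state, by 0.10 or more against both ends, in 97 of every 100 such atoms in the steps computed for this set as this one was, neither highest nor lowest by that much in 2, and lowest in 1; N1 belongs to the 97 with the highest sum at the transition state.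

For handing the amino group across the four-membered ring and releasing cyanamide, the calculation gives a barrier in electronic energy above the minimum at the reactant end of the path at ωB97M-V/def2-TZVP//B3LYP-D3(BJ)/def2-SVP in the gas phase that comes to 82.3 kcal/mol.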